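The forecaster thought of the lone pair on selenium as soon as it saw `COc1ccc([Se:1]C)cc1.C[C:6](=[O:7])[O:5][OH:2]>>COc1ccc([Se@@:1](C)=[O:2])cc1.C[C:6]([OH:7])=[O:5]`. As drawn, from left to right, this step is an oxidation of a selenide to the selenoxide by a peracid. Partner A is `COc1ccc([Se:1]C)cc1`, which bears Se1, and partner B is `C[C:6](=[O:7])[O:5][OH:2]`, which bears O2, O5, C6, O7 and H2.

Se1 holds a methyl group and an aryl ring with a methoxy group para to it. In partner B, O2 bears H2 and is joined to O5. O5 is joined to C6, which carries a methyl group and the carbonyl oxygen O7. As drawn, Se1-O2 and H2-O7 form, while O2-H2 and O2-O5 break. O5-C6 rises to a double bond and C6-O7 drops to a single bond.

The forecaster reasoned that the para methoxy group would make the selenium lone pair more available. It reasoned that selenium would be a strong nucleophile. O2 was thought to be the electrophilic end of a weak O2-O5 bond. With so good a nucleophile, the stretch of O2-O5 needed to reach the saddle point should be modest. The proton transfer was expected to trail the motion of the heavy atoms. H2 should still be essentially bonded to O2 at the saddle point, with O2-H2 only slightly loosened. The forecaster judged the step strongly downhill, since a weak peroxide bond would be traded for a strong selenium-oxygen bond and a carboxylic acid. It reasoned that a soft, electron-rich selenium and an activated peroxide would give a low barrier. A low barrier on a strongly downhill step should put the transition state early, with the selenium-oxygen bond still long and the leaving group only beginning to depart.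

Now to the optimised structures, starting with the peroxide bond that must break. The calculation has O2-O5 at 1.43 Å at the reactant end of the path and O2-O5 at 1.77 Å at the transition state. The forecast of 1.85 Å for O2-O5 was 0.08 Å too long, which counts as a hit.

Next comes O2-H2, the other bond that breaks. Its two points on the path are O2-H2 at 0.99 Å at the reactant end of the path and O2-H2 at 1.00 Å at the transition state. The forecast of 1.02 Å for O2-H2 was 0.02 Å too long, which counts as a hit.

Then the two new bonds. For the one to selenium the path has Se1-O2 at 2.33 Å and Se1-O2 at 1.68 Å at the product end of the path. For the one to the carbonyl oxygen it has H2-O7 at 1.73 Å at the transition state and H2-O7 at 1.02 Å at the product end of the path. Around the moving proton, H2-O7 at the transition state, 1.73 Å, is longer than O2-H2, 1.00 Å. The saddle point carries a single imaginary frequency of 270i cm-1. Of the stretching of the four forming and breaking bonds in the imaginary mode, O2-O5 makes up 50%, and of the stretching of the four forming and breaking bonds in the imaginary mode, Se1-O2 makes up 48%.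

Lengths alone leave open how far each bond has come, so bond orders are the next thing to read. The charges are IAO charges and the bond orders are of Wiberg's kind, in the IAO basis. The two breaking bonds stand at O2-O5 with a bond order of 0.57 at the transition state and O2-H2 with a bond order of 0.74. The two forming bonds stand at Se1-O2 with a bond order of 0.39 and H2-O7 with a bond order of 0.12. On the acyl side the structure shows O5-C6 with a bond order of 1.27 and C6-O7 with a bond order of 1.63. O2-O5 has covered 42% of the way to its product bond order, and Se1-O2 has covered 35% of the way to its product bond order. O2-H2 has covered 6% of the way to its product bond order, and H2-O7 has covered 8% of the way to its product bond order. The four forming and breaking bonds have made 23% of their change in bond order on average, with a synchronicity of 0.54 at the transition state. The blind forecast that the transition state would be early holds: this is an early transition state. Along the path the bonds change in one stage, and along the path H2-O7 and O2-H2 change together.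

As for charge, partner A has given up 0.38 e of charge at the transition state, and partner B has taken up 0.38 e of charge at the transition state. Selenium itself shows a charge of 0.19 e on Se1 at the reactant end of the path and a charge of 0.44 e on Se1 at the transition state.

What remains is the height of the climb. What follows is electronic energy at B3LYP-D3(BJ)/def2-SVP in the gas phase wherever nothing else is named, with each barrier counted from the separated molecules. For the whole step the calculation gives a reaction energy of -25.8 kcal/mol in electronic energy between the separate, relaxed molecules of the two sides at B3LYP-D3(BJ)/def2-SVP in the gas phase. The first barrier figure to look at is a barrier in electronic energy above the complex of the two partners at B3LYP-D3(BJ)/def2-SVP in the gas phase that comes to 11.5 kcal/mol. Counted from the complex of the two partners the barrier in electronic energy at B3LYP-D3(BJ)/def2-SVP in the gas phase is 11.0 kcal/mol higher than counted from the separated molecules. The depth of the complex is no sharp number here: in a double-zeta basis close partners borrow each other's basis functions, and that lowers both the complex and the transition state by a few kcal/mol against the separated molecules. The final barrier figure is a barrier in electronic energy above the separated molecules at B3LYP-D3(BJ)/def2-SVP in the gas phase that comes to 0.5 kcal/mol. The blind forecast of 8.5 kcal/mol for the barrier in electronic energy above the separated molecules at B3LYP-D3(BJ)/def2-SVP in the gas phase was 8.0 kcal/mol too high.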